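The forecaster thought of a concerted four-centre exchange across a carbon-carbon double bond. I stay with that thought and read the two drawn molecules. Partner A is `C[C:4](=O)[OH:7]`, which bears C4 and O7, and partner B is `C/[CH:6]=[CH:5]\N`, which bears C5 and C6. In partner A, C4 bears a methyl group, a doubly bonded oxygen and the hydroxyl oxygen O7. In partner B, C5 bears the amino group and C6 bears a methyl group. Two bonds form: C4-C5 and O7-C6. One bond breaks: C4-O7. C5-C6 drops to a single bond. The carbonyl group of partner A stays intact and reappears in the product. The reacting atoms form a ring of four atoms at the transition state: C4, C5, C6 and O7. That is the map, and I commit to it.

Now the forecast, step by step. The forecaster reasoned that this four-atom arrangement would have no cyclic six-electron stabilisation. It judged such a four-centre addition to be electronically disfavoured. The forecaster argued that the polarity would be mismatched as well. It reasoned that C5 would be the electron-poor end of the double bond and that it would still have to bond to an electrophilic carbon. The amino group was thought to help only in part once O7 began to leave. The methyl group on C6 was thought to be a weak donor. The forecaster concluded that the barrier should lie in the range of forbidden four-centre exchanges.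

Then the geometry. The forecaster expected C4-C5 to be partly made at the transition state. It expected C4-O7 to be stretched from its normal single-bond value. The forecaster reasoned that making and breaking should proceed in step. It concluded that the transition state should be central.

That gives me four items to check, and I take them one at a time. Height comes first, and height needs a convention. Here it is: what follows is electronic energy at M06-2X/def2-TZVP on geometries from B3LYP-D3(BJ)/def2-SVP in the gas phase wherever nothing else is named, with each barrier counted from the separated molecules. The calculation gives a 62.4 kcal/mol barrier in electronic energy above the separated molecules at M06-2X/def2-TZVP//B3LYP-D3(BJ)/def2-SVP in the gas phase. The blind forecast of 52.0 kcal/mol for the barrier in electronic energy above the separated molecules at M06-2X/def2-TZVP//B3LYP-D3(BJ)/def2-SVP in the gas phase was 10.4 kcal/mol too low.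

With the height in hand, I go to the ring. I start with the new bond between the two carbons. The optimised structure has C4-C5 at 1.82 Å at the transition state. The forecast of 2.05 Å for C4-C5 was 0.23 Å too long. For comparison I set beside it C4-C5 at 1.55 Å at the product end of the path.

Next comes the bond that breaks. The path opens with C4-O7 at 1.36 Å at the reactant end of the path, and the saddle point has C4-O7 at 1.60 Å at the transition state. The forecast of 1.95 Å for C4-O7 was 0.35 Å too long.

One new bond remains, the one to oxygen. The saddle point has O7-C6 at 2.00 Å, and the path closes with O7-C6 at 1.42 Å at the product end of the path.

Lengths alone leave me short of a measure of bonding, so I add one. Bond orders are Wiberg bond orders in the IAO basis and charges are IAO charges, at B3LYP-D3(BJ)/def2-SVP. The saddle point carries a bond order of 0.56 for C4-C5 at the transition state and a bond order of 0.32 for O7-C6. Beside them stand a bond order of 0.65 for C4-O7 and a bond order of 1.22 for C5-C6.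

Where has the charge gone? Partner A has taken up 0.29 e of charge at the transition state, and partner B has given up 0.29 e of charge at the transition state. I check this atom by atom, starting on partner A. The reactant end has C4 with a charge of 0.54 e at the reactant end of the path, and the saddle point has C4 with a charge of 0.45 e at the transition state. On partner B, the reactant end has C6 with a charge of -0.25 e at the reactant end of the path, and the saddle point has C6 with a charge of 0.11 e at the transition state.

How far has each bond come? C4-C5 has made 60% of its change in bond order, while O7-C6 has made 34% of its change in bond order. For the bond that breaks, C4-O7 has made 39% of its change in bond order. How does the path run? Along the path the bonds change in one stage, and along the path O7-C6 and C4-O7 change together.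

One item is left: the look of the saddle point. The three forming and breaking bonds have made 44% of their change in bond order on average at the transition state. The blind forecast that the transition state would be central holds: the saddle point is central.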